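`C/[CH:7]=[C:8](N)\[C:9](O)=[CH:6]/N`

The bonds to be made and broken all lie among four carbons, C6, C7, C8 and C9, in this reaction: `C/[CH:7]=[C:8](N)\[C:9](O)=[CH:6]/N>>C[C@@H:7]1[C@@H:6](N)[C:9](O)=[C:8]1N`. A carbon-carbon bond forms, a carbon-carbon single bond becomes a double bond and two carbon-carbon double bonds become single bonds: this pattern the step shares with the other members of its class, steps that start from one molecule, all from a public data set, all recomputed alike. The sorting looks at the changing bonds and at which of them share an atom, at nothing beyond in the molecule; the members hold up to 10 non-hydrogen atoms.

For a synthetic chemist this is a ring closure of an open diene with one molecule going in and one coming out. The starting molecule is a chain of five carbons with two double bonds, C8-C7 and C9-C6, joined through the single bond C9-C8. C7 carries a hydrogen and a methyl group. C8 carries an amino group, C9 a hydroxyl group, and C6 a hydrogen and a second amino group. The two ends of the diene are C7 and C6, and those are the atoms that have to meet. C6-C7 forms as a new single bond between them. C9-C6 drops to a single bond, C8-C7 drops to a single bond, and C9-C8 rises to a double bond. What is new in the product, a cyclobutene, is its ring of four carbons: C6 and C7 are now saturated ring carbons bearing the amino and methyl groups, each with its hydrogen, and C8 and C9 hold the ring's double bond with their amino and hydroxyl groups.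

Counted from the minimum at the reactant end of the path: electronic energies, gas phase, geometries from B3LYP-D3(BJ)/def2-SVP throughout. Between B3LYP-D3(BJ)/def2-SVP and ωB97M-V/def2-TZVP this step's barrier moves by +2.6 kcal/mol: from 45.6 kcal/mol to 48.2 kcal/mol. Of its class 388 steps are computed alike: for them that move has a median of +1.2 kcal/mol, and eight of ten lie between -0.1 kcal/mol and +2.5 kcal/mol: this step lies over the upper end of that span. The class moves by +1.2 kcal/mol in the median, by less than its allowance; on a single step the median may help or not; the barrier at ωB97M-V/def2-TZVP of a next step computed alike is estimated by its barrier at B3LYP-D3(BJ)/def2-SVP with the class's median added, give or take 1.3 kcal/mol: in the class itself that held for eight of ten or more of the steps. If nothing is added, this step's barrier at B3LYP-D3(BJ)/def2-SVP is 2.6 kcal/mol off the one at ωB97M-V/def2-TZVP; the sum with the median, 46.8 kcal/mol, is 1.4 kcal/mol off, outside the allowance. This step is itself among the 388 steps counted.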